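`CS(=O)(=O)[C:7]([CH:6]=[CH2:5])=[CH2:8].O=[N+]([O-])[CH:4]=[CH2:2]>>CS(=O)(=O)[C:7]1=[CH:6][CH2:5][CH2:2][C@@H:4]([N+](=O)[O-])[CH2:8]1`

`CS(=O)(=O)[C:7]([CH:6]=[CH2:5])=[CH2:8].O=C[CH:4]=[CH2:2]>>CS(=O)(=O)[C:7]1=[CH:6][CH2:5][CH2:2][C@@H:4](C=O)[CH2:8]1`

Read from left to right, both reactions drawn here are of one class: each is a Diels-Alder reaction.

In both reactions the diene is the same molecule, a butadiene with a methylsulfonyl group on C7; its carbon chain runs C5, C6, C7, C8, with double bonds at C5-C6 and C7-C8 as drawn. The nitro member pairs it with nitroethene and the formyl member with propenal. Each partner has a carbon-carbon double bond C2-C4, in which C2 is a methylene end and C4 carries the substituent. In both members two bonds form, C5-C2 and C8-C4, and no bond breaks. In the same step C5-C6, C7-C8 and C2-C4 each drop to a single bond, and C6-C7 rises to a double bond. The one group that is changed is the substituent on C4: a nitro group in the nitro member, a formyl group in the formyl member. It stands directly on a reacting atom. C4 is one end of the new bond C8-C4. Each product is a cyclohexene, a six-membered ring of C7, C6, C5, C2, C4 and C8, with its double bond at C6-C7 and with C4 drawn as a stereocentre.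

Two barriers that lie 1.0 kcal/mol or less apart count as too close to call; both members' barriers are counted from the separated molecules; both media use one set of geometries, optimised in the gas phase; every barrier below is an electronic energy at B3LYP-D3(BJ)/def2-SVP.

In the gas phase the barrier is 6.5 kcal/mol for the nitro member and 7.7 kcal/mol for the formyl member; the nitro member's is the lower by 1.2 kcal/mol.

The barriers in a conductor-like polarizable continuum model of acetonitrile are 7.0 kcal/mol for the nitro member and 8.6 kcal/mol for the formyl member; the nitro member's is the lower by 1.6 kcal/mol.

The change from the gas phase to the conductor-like model of acetonitrile moves the nitro member's barrier by +0.5 kcal/mol and the formyl member's by +0.9 kcal/mol; the gap between the two, counted as the formyl member's barrier less the nitro member's, changes from +1.2 kcal/mol to +1.6 kcal/mol, by 0.4 kcal/mol.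

Taking the counted pairs of the class together, 3,459 pairs of 3,704 reactions, a single barrier moves by a median of 0.8 kcal/mol, the gap of a pair by a median of 0.4 kcal/mol, signs left aside; eight of ten gaps stay within 1.0 kcal/mol; among the 2,014 pairs with a called gap in the gas phase the order is the same in the conductor-like model of acetonitrile for 1,714, the other way round for 3 and too close to call for 297; the count takes in this pair too.

For a further pair of this class, the gap in the conductor-like model of acetonitrile is usually found within 1.0 kcal/mol of the gap in the gas phase; against a gap's 0.4 kcal/mol, a barrier's own median move is 0.8 kcal/mol: twice as much or more; these numbers leave aside how near the continuum model comes to the truth.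

The gap of this pair moves by 0.4 kcal/mol, which lies within the 1.0 kcal/mol that covers eight cases of ten; the nitro member has the lower barrier in the gas phase and in the conductor-like model of acetonitrile alike: the order holds.

How often such an estimate holds was counted on some computed cases of the class; for further cases it may hold less often.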